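`Fc1ccccc1-c1cc[n:3][c:1]([N:5]=[N+:9]=[N-:4])c1`

Two groups sit on the pyridine ring of the reactant: an azide chain on C1, the carbon next to the ring nitrogen N3, and a phenyl ring that bears fluorine. The reaction as drawn is `Fc1ccccc1-c1cc[n:3][c:1]([N:5]=[N+:9]=[N-:4])c1>>Fc1ccccc1-c1cc[n:3]2[n:4][n:9][n:5][c:1]2c1`. The step drawn here, read from left to right, is an azide-tetrazole ring closure.

The reactant, `[N-:4]=[N+:9]=[N:5][c:1]1cc(-c2ccccc2F)cc[n:3]1`, carries the azide on C1 through N5, and the chain runs from N5 through the central N9 to the terminal N4. As drawn, N9 has a formal positive charge and N4 a formal negative charge, with a double bond on either side of N9. On the other side of C1 stands a ring carbon with its hydrogen, and the carbon beyond that one holds the phenyl ring, across the pyridine from N3. The fluorine stands on the phenyl carbon adjacent to the one joined to the pyridine. No bond of the phenyl ring or of its fluorine is among those that change.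

One bond forms in this step: N3-N4, which joins the ring nitrogen to the terminal atom of the chain. No drawn bond breaks. C1-N5 gains double-bond character, N5-N9 loses double-bond character, and N9-N4 links the same two atoms on both sides of the drawing. The product, `Fc1ccccc1-c1cc[n:3]2[n:4][n:9][n:5][c:1]2c1`, has a new five-membered ring made of N3, N4, N9, N5 and C1, and this ring shares N3 and C1 with the six-membered ring. N3 now bears three ring bonds, one of them to N4, and the formal charges of the chain are gone from the drawing.

Both barriers are electronic energies in the gas phase, counted from the reactant at its lowest located minimum, on geometries from B3LYP-D3(BJ)/def2-SVP. Between B3LYP-D3(BJ)/def2-SVP and B3LYP-D3(BJ)/def2-TZVP this step's barrier moves by -0.1 kcal/mol: from 20.5 kcal/mol to 20.4 kcal/mol. The 355 steps of its class computed alike show -0.1 kcal/mol in the median for that change, eight of ten between -0.5 kcal/mol and +0.7 kcal/mol: this step lies inside that span. Between B3LYP-D3(BJ)/def2-SVP and B3LYP-D3(BJ)/def2-TZVP the class's median move is small, -0.1 kcal/mol: on a next step of this class computed alike it is the allowance that counts: 0.8 kcal/mol around the barrier at B3LYP-D3(BJ)/def2-SVP with the median added, as in eight of ten or more of these steps. On this step itself 20.5 kcal/mol with the median added gives 20.4 kcal/mol, 0.0 kcal/mol from the 20.4 kcal/mol at B3LYP-D3(BJ)/def2-TZVP: within that allowance.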